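`O=[S:1]1(=O)[CH2:3][CH:9]=[CH:7][CH:8]=[C:10](c2ccc(Br)cc2)[CH2:4]1>>O=[S:1]=O.Brc1ccc([C:10](/[CH:8]=[CH:7]\[CH:9]=[CH2:3])=[CH2:4])cc1`

`CO[C:10]1=[CH:8][CH:7]=[CH:9][CH2:3][S:1](=O)(=O)[CH2:4]1>>CO[C:10](/[CH:8]=[CH:7]\[CH:9]=[CH2:3])=[CH2:4].O=[S:1]=O`

The two reactions drawn here belong to one class: read from left to right, each is a cheletropic loss of sulfur dioxide from a 2,7-dihydrothiepine 1,1-dioxide to a hexa-1,3,5-triene whose middle double bond is cis along the chain.

One thing separates the two structures: the 4-bromophenyl member carries a 4-bromophenyl ring on C10, joined through a ring carbon, and the methoxy member carries a methoxy group on C10, joined through its oxygen. Everything else in the drawings is the same. Each starting molecule is a seven-membered ring of six carbons and one sulfur. Going round it from the sulfur, the ring runs S1, the methylene C3, C9, C7, C8, C10, the methylene C4, and back to S1. S1 bears two doubly bonded oxygens and keeps them. The ring holds two carbon-carbon double bonds, C9-C7 and C8-C10, with the single bond C7-C8 between them.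

In both reactions two bonds break, C3-S1 and C4-S1, and the sulfur leaves the ring with its two oxygens. In the remaining carbon chain, C3-C9 rises to a double bond, C9-C7 drops to a single bond, C7-C8 rises to a double bond, C8-C10 drops to a single bond, and C10-C4 rises to a double bond. C10 has no bond to sulfur. It is the direct neighbour of C4, one of the two carbons bonded to S1, and the changed group stands on C10. The products in each case are sulfur dioxide and an open chain of six carbons, running from C3 to C4, with three double bonds and the changed group still on C10.

No structure is optimised anew in the solvent model: the geometries are the gas-phase ones; two barriers that lie 1.0 kcal/mol or less apart count as too close to call; the barriers are given in electronic energy, all of them at B3LYP-D3(BJ)/def2-SVP; the zero of both barriers is the reactant at its lowest located minimum.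

The 4-bromophenyl member comes to a barrier of 21.2 kcal/mol in the gas phase, the methoxy member to one of 17.4 kcal/mol: the methoxy member has the lower barrier, by 3.8 kcal/mol.

In a conductor-like polarizable continuum model of acetonitrile, the 4-bromophenyl member has a barrier of 21.7 kcal/mol and the methoxy member one of 17.7 kcal/mol: the methoxy member has the lower barrier, by 4.0 kcal/mol.

Between the gas phase and the conductor-like model of acetonitrile the two barriers move by +0.5 kcal/mol (the 4-bromophenyl member) and +0.3 kcal/mol (the methoxy member): the gap (the methoxy member's barrier less the 4-bromophenyl member's) goes from -3.8 kcal/mol to -4.0 kcal/mol and so moves by 0.2 kcal/mol.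

Taking the counted pairs of the class together, 128 pairs of 92 reactions, by size, the median move is 1.2 kcal/mol for a barrier and 0.3 kcal/mol for a gap, and eight gaps of ten move by 0.6 kcal/mol or less; 67 of the pairs have a gap that is called in the gas phase: in the conductor-like model of acetonitrile the order is kept in 61 of these, turned round in none and too close to call in 6; this pair is one of those counted.

If a further pair of this class is in question, the gap in the conductor-like model of acetonitrile is usually found within 0.6 kcal/mol of the gap in the gas phase; a single barrier is another matter: its median move, 1.2 kcal/mol, is at least twice the gap's, 0.3 kcal/mol; what is counted is what the change of medium does to a pair's gap, not the error of the continuum model.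

For this pair the gap's move is 0.2 kcal/mol: within the 0.6 kcal/mol that covers eight cases of ten; the pair's order holds: the methoxy member has the lower barrier in the gas phase and in the conductor-like model of acetonitrile.

How often such an estimate holds was counted on some computed cases of the class; for further cases it may hold less often.

With the geometries unchanged, a better level, ωB97M-V/def2-TZVP, gives gas-phase barriers of 38.1 kcal/mol for the 4-bromophenyl member and 34.6 kcal/mol for the methoxy member.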